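What could the forecaster see, and what not? It saw the structures, the bonds that change and what was asked, and it saw no number from any calculation. The reaction as drawn is `c12[n:8]cccc2nc([nH]1)SCC(Nc1sccn1)=O.CNC(=O)[CH2:4][Cl:3]>>N(c1nccs1)C(CSc1[nH]c2c(n1)ccc[n+:8]2[CH2:4]C(NC)=O)=O.[Cl-:3]`.

What happens here is an SN2 attack on an alkyl halide by the ring nitrogen of a pyridine-type ring.

What do the drawings themselves settle? The substrate has a six-membered ring fused to a five-membered ring, and N8 belongs to the six-membered one. The chloroacetamide carries its chlorine on the methylene carbon C4, between the carbonyl group and Cl3. N8-C4 forms and C4-Cl3 breaks. In the product N8 bears a positive formal charge, and Cl3 stands alone as chloride.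

What barrier should these structures give? The forecaster reasoned that two neutral partners would separate charge, with little to pay for it beyond the attraction of the developing ion pair. The forecaster expected the carbonyl next to C4 to activate that carbon. It also thought that the imidazole ring hydrogen and the amide hydrogens could lean toward the departing chloride and support it. The forecaster reasoned that the fused ring and the azole would draw density from N8. It expected the contacts binding the two partners to need partial reorganisation, and that should raise the barrier. The forecaster concluded that the barrier should lie below that of an unactivated alkyl chloride.

What lengths should the two bonds have at the transition state? The forecaster expected C4-Cl3 to be stretched beyond its normal length. It expected N8-C4 to remain longer than its final length.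

Now the calculation.

A neural network potential named OrbMol v2 supplied both energies and geometries. In what follows, values are gas-phase electronic energy, counted from the partners' complex, if nothing else is said.

How large is the barrier? The computation gives a 39.3 kcal/mol barrier. The blind forecast of 23.0 kcal/mol for the barrier was 16.3 kcal/mol too low. The path was followed from one starting conformer.

How far have the two bonds changed at the saddle point? First the convention: GFN2-xTB provided both the charges and the Wiberg bond orders. The computed structure there has a bond order of 0.41 for N8-C4 at the saddle point, beside a bond order of 0.45 for C4-Cl3.

What are the distances on the nitrogen side? The computation finds an N8-C4 length of 1.48 Å at the product end of the path, and beside it an N8-C4 distance of 1.95 Å at the transition state. The forecast of 2.00 Å for N8-C4 turned out 0.05 Å too long.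

What remains is the bond to chlorine. The optimised structures show C4-Cl3 of length 1.78 Å in the path's first minimum, and beside it a C4-Cl3 distance of 2.38 Å at the saddle. The forecast of 2.30 Å for C4-Cl3 came out 0.08 Å too short. The potential was fitted to ωB97M-V with def2-TZVPD.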